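Student: How close can someone get to the barrier and the transition state of a reaction by reasoning from the drawn structures alone?

Tutor: Let us start with what the forecaster had in hand. It could see the drawn structures, the list of bonds that change, the level and the medium. It could see no number of the calculation. The reaction in front of it was `[H]/N=[C:7]1\[CH2:3][CH:2]1[O:1]C>>[H]/N=[C:7](/[O:1]C)[CH:2]=[CH2:3]`.

Read the left side atom by atom. C7 carries the imine nitrogen and sits in a three-membered ring with C2 and C3. C2 carries the methoxy oxygen O1, and C3 is the ring methylene. On the right side the ring is gone. C7 now carries the imine nitrogen and O1, and it is joined to C2, which has a double bond to C3. So C7-C3 breaks, C2-O1 breaks, C7-O1 forms, and C2-C3 rises to a double bond.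

From there the forecaster began to reason. The forecaster pictured O1 bridging C2 and C7 at the transition state. It reasoned that losing C7-C3 and C2-O1 while gaining only C7-O1 should be costly, and that a cyclic oxygen bridge should add to the cost. The forecaster guessed a barrier on that ground. It argued that C7-C3 would have to lengthen substantially. C7-O1 was thought to begin as a nonbonded distance across the ring and to end as a normal carbon-oxygen single bond, so its length at the transition state should lie partway between. The forecaster reasoned that a strongly exothermic step should pull the transition state early. It reasoned that two bonds needing substantial progress should pull against that. The forecaster concluded that the transition state would be central.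

Now take the ring bond. The calculation has C7-C3 at 1.48 Å at the reactant end of the path and C7-C3 at 2.33 Å at the transition state. The forecast of 2.05 Å for C7-C3 was 0.28 Å too short.

The new bond comes next, read from the far end of the path. The optimised structures give C7-O1 at 1.36 Å at the product end of the path and C7-O1 at 2.26 Å at the transition state. The forecast of 1.95 Å for C7-O1 was 0.31 Å too short.

One bond to oxygen remains, the one O1 gives up. Here the computed geometries show C2-O1 at 1.39 Å at the reactant end of the path and C2-O1 at 1.78 Å at the transition state.

Distances tell us where atoms stand, and a second measure tells us how much of each bond is left. By bond order is meant the Wiberg bond order in the IAO basis, by charge the IAO charge, at B3LYP-D3(BJ)/def2-SVP. The bond order of C7-C3 at the transition state, 0.17, is smaller than that of C2-O1, 0.43. The saddle point also carries a bond order of 0.17 for C7-O1 at the transition state and a bond order of 1.40 for C2-C3.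

How far has each bond come, then? C7-C3 has made 84% of its change in bond order. C2-O1 has made 58% of its change in bond order. C7-O1 has made 13% of its change in bond order. Over the whole set, the three forming and breaking bonds have made 51% of their change in bond order on average. The blind forecast that the transition state would be central holds: the saddle point is central. The path runs in one stage, and at the transition state, C2-O1 is further along than C7-O1.

Look also at the two atoms that become bonded. On the carbon side we find C7 with a charge of 0.16 e at the reactant end of the path and C7 with a charge of 0.36 e at the transition state. On the oxygen side we find O1 with a charge of -0.37 e at the reactant end of the path and O1 with a charge of -0.52 e at the transition state.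

What remains is the energy, and here the conventions matter. Unless something else is named, an energy here is an electronic energy at ωB97M-V/def2-TZVP on geometries from B3LYP-D3(BJ)/def2-SVP in the gas phase, and a barrier is counted from the minimum at the reactant end of the path. Between the two ends of the step the calculation puts a reaction energy in electronic energy between the minima at the two ends of the path at ωB97M-V/def2-TZVP//B3LYP-D3(BJ)/def2-SVP in the gas phase that comes to -26.3 kcal/mol.

The climb to the saddle point is the final question. On the geometries optimised at B3LYP-D3(BJ)/def2-SVP, the saddle point's and those of the minima on both sides, the barrier in electronic energy above the minimum at the reactant end of the path in the gas phase comes to 58.1 kcal/mol at B3LYP-D3(BJ)/def2-SVP, 64.3 kcal/mol at M06-2X/def2-TZVP and 61.7 kcal/mol at ωB97M-V/def2-TZVP. The blind forecast of 38.0 kcal/mol for the barrier in electronic energy above the minimum at the reactant end of the path at ωB97M-V/def2-TZVP//B3LYP-D3(BJ)/def2-SVP in the gas phase was 23.7 kcal/mol too low.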